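`C[C:9]#[N+:1][CH-:5][C:7](Oc1ccccc1)=[C:10](C)[CH3:3]`

Both reactions share one reacting frame: C9 is triply bonded to a positively charged N1, N1 is joined to the negatively charged C5, C5 to C7, and C7 by a double bond to C10, which bears two methyl groups, one of them the C3 that carries H3. The phenoxy member is drawn as `C[C:9]#[N+:1][CH-:5][C:7](Oc1ccccc1)=[C:10](C)[CH3:3]>>C/[CH:9]=[N:1]/[CH:5]=[C:7](/Oc1ccccc1)[C:10](C)=[CH2:3]`, and the methoxycarbonyl member starts from `C[C:9]#[N+:1][CH-:5][C:7](C(=O)OC)=[C:10](C)[CH3:3]`. In each, H3-C3 breaks and H3-C9 forms in the same step, while C3-C10 and C7-C5 each rise to a double bond, C10-C7 drops to a single bond and N1-C9 drops from a triple to a double bond.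

Only the group on C7 differs. The phenoxy group is attached through oxygen, the methoxycarbonyl group through its carbonyl carbon. C7 gains or loses no bond to hydrogen; it lies two bonds from C3, by way of C10, and three bonds from C9, by way of C5 and N1.

Three questions are open. What does exchanging the group do to the barrier? Does it shift the balance between the breaking and the forming bond? Where does each step end?

Unless the sentence names something else, read every energy as electronic energy at ωB97M-V/def2-TZVP on geometries from B3LYP-D3(BJ)/def2-SVP in the gas phase and every barrier as measured from the reactant at its lowest located minimum. For this hydrogen shift, going from the phenoxy member to the methoxycarbonyl member lowers the barrier in electronic energy above the reactant at its lowest located minimum at ωB97M-V/def2-TZVP//B3LYP-D3(BJ)/def2-SVP in the gas phase by 4.1 kcal/mol, from 15.9 kcal/mol to 11.8 kcal/mol.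

Now the transition state of each member. The bond orders are of Wiberg's kind, in the IAO basis, at B3LYP-D3(BJ)/def2-SVP. The bond to ask about next is H3-C3, set against H3-C9. With the phenoxy group on C7, has one of them come further? H3-C3 and H3-C9 are about equally far along at the transition state of the phenoxy member. And with the methoxycarbonyl group there? At the transition state of the methoxycarbonyl member, H3-C3 and H3-C9 are about equally far along. Setting the two members side by side, the two members are about the same in the mean share of their change in bond order that the two forming and breaking bonds have made, the share of its change in bond order that H3-C9 has made, the share of its change in bond order that H3-C3 has made and the synchronicity, all at the transition state.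

The phenoxy member ends at `C=C(C)/C(=C\N=C\C)Oc1ccccc1`, the methoxycarbonyl member at `C=C(C)/C(=C\N=C\C)C(=O)OC`. What reaction energy does each step come to? The reaction energy in electronic energy between the reactant and the product, each at its lowest located minimum at ωB97M-V/def2-TZVP//B3LYP-D3(BJ)/def2-SVP in the gas phase for the methoxycarbonyl member, -27.6 kcal/mol, is lower than that for the phenoxy member, -25.8 kcal/mol.

For the method that produced the geometries, the barrier in electronic energy above the reactant at its lowest located minimum at B3LYP-D3(BJ)/def2-SVP in the gas phase for the methoxycarbonyl member, 8.5 kcal/mol, is lower than that for the phenoxy member, 13.4 kcal/mol.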